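Before anything else I look at what hangs on the reacting atoms in `C[C:5]#[N+:3][CH2-:2].CC(C)/[CH:7]=[CH:8]\C>>CC(C)[C@@H:7]1[C:5](C)=[N:3][CH2:2][C@@H:8]1C`. In the first molecule, C5 carries a methyl group and is bonded to N3, which bears the formal plus charge, while C2 is a methylene end with the formal minus charge. In the alkene, C7 carries an isopropyl group and C8 a methyl group, and each of the two also keeps one hydrogen. As drawn, from left to right, this step is a 1,3-dipolar cycloaddition of a nitrile ylide to an alkene.

Two bonds form, C5-C7 and C2-C8, and they tie the two ends of the first molecule to the two alkene carbons. C7-C8 drops to a single bond. The triple bond of the first molecule ends as a double bond in the product. Five atoms make up the ring of the product, one of them nitrogen. Each ring carbon keeps the group it came with.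

That much the drawing tells me. It leaves open what I care about when I plan a reaction. How high is the barrier on the way to this ring? How much energy comes out over the whole step? And how far do those answers depend on the level of theory chosen?

The calculation located the saddle point and the minima on both sides at B3LYP-D3(BJ)/def2-SVP. Every other level below is a single point on those same structures. The setting, unless another is named: electronic energy, B3LYP-D3(BJ)/def2-SVP, the gas phase, with a barrier measured from the separated molecules.

The calculation gives the step a 7.1 kcal/mol barrier at B3LYP-D3(BJ)/def2-SVP in the gas phase, in electronic energy, above the separated molecules. Across the whole step it finds a -68.9 kcal/mol reaction energy at B3LYP-D3(BJ)/def2-SVP in the gas phase, in electronic energy, between the separate, relaxed molecules of the two sides.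

I take the other levels one by one, asking the same two things of each. What does M06-2X/def2-TZVP make of this saddle point? It assigns the step a 10.1 kcal/mol barrier at M06-2X/def2-TZVP//B3LYP-D3(BJ)/def2-SVP in the gas phase, in electronic energy, above the separated molecules. For the whole step, the same single points give a -71.9 kcal/mol reaction energy at M06-2X/def2-TZVP//B3LYP-D3(BJ)/def2-SVP in the gas phase, in electronic energy, between the separate, relaxed molecules of the two sides. Going from B3LYP-D3(BJ)/def2-SVP to M06-2X/def2-TZVP//B3LYP-D3(BJ)/def2-SVP, in electronic energy in the gas phase, raises the barrier, counted from the separated molecules, by 3.0 kcal/mol.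

Next I turn to another set of single points. Here the step has an 8.0 kcal/mol barrier at PBE0-D3(BJ)/def2-TZVP//B3LYP-D3(BJ)/def2-SVP in the gas phase, in electronic energy, above the separated molecules. Its figure for the whole step is a -74.9 kcal/mol reaction energy at PBE0-D3(BJ)/def2-TZVP//B3LYP-D3(BJ)/def2-SVP in the gas phase, in electronic energy, between the separate, relaxed molecules of the two sides. Going from B3LYP-D3(BJ)/def2-SVP to PBE0-D3(BJ)/def2-TZVP//B3LYP-D3(BJ)/def2-SVP, in electronic energy in the gas phase, moves the barrier, counted from the separated molecules, by 0.9 kcal/mol: the two values count as about the same.

Last comes the final set of single points on these structures. This one assigns the step a 10.0 kcal/mol barrier at ωB97M-V/def2-TZVP//B3LYP-D3(BJ)/def2-SVP in the gas phase, in electronic energy, above the separated molecules. The two ends of the step are set apart by a -75.6 kcal/mol reaction energy at ωB97M-V/def2-TZVP//B3LYP-D3(BJ)/def2-SVP in the gas phase, in electronic energy, between the separate, relaxed molecules of the two sides. Going from B3LYP-D3(BJ)/def2-SVP to ωB97M-V/def2-TZVP//B3LYP-D3(BJ)/def2-SVP, in electronic energy in the gas phase, raises the barrier, counted from the separated molecules, by 2.9 kcal/mol.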